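Which bonds have to be made and broken in `O=[c:5]1[o:9][c:2](-c2ccccn2)[n:3][s:7]1>>O=[C:5]=[O:9].c1ccc([C:2]#[N+:3][S-:7])nc1`?

As drawn, from left to right, this step is a loss of carbon dioxide from a 1,3,4-oxathiazol-2-one to a nitrile sulfide.

The bonds that break are C2-O9 and S7-C5. Both lie in the ring of the reactant, and each has one end on a ring carbon. No bond has to be made between atoms that stand apart in the reactant. The other changes are changes of bond order: C2-N3 rises to a triple bond, and C5-O9 rises to a double bond.

What does the reactant, `O=[c:5]1[o:9][c:2](-c2ccccn2)[n:3][s:7]1`, look like around these bonds? It holds a five-membered ring, which runs through C5, O9, C2, N3 and S7 and closes from S7 back to C5. C5 is a carbonyl carbon: it bears an oxygen outside the ring by a double bond, and its ring neighbours are O9 and S7. C2 stands between O9 and N3, with the double bond of the ring drawn to N3.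

What sits at the reacting atoms? C2 carries the one substituent of the ring, a pyridine ring joined through the carbon next to the pyridine nitrogen. N3 and S7 carry nothing beyond their ring neighbours, and none of the five ring atoms bears a hydrogen.

What is new in the products? The five-membered ring is gone, and two molecules stand in its place. One is carbon dioxide, `O=[C:5]=[O:9]`, where C5 bears two double bonds to oxygen. The other is the nitrile sulfide `[S-:7][N+:3]#[C:2]c1ccccn1`, where C2 bears the pyridine ring and a triple bond to N3, N3 carries a positive formal charge, and S7, now a terminal atom, carries a negative one.

B3LYP-D3(BJ)/def2-SVP for energies, geometries and harmonic frequencies alike, an ideal gas at 298.15 K and 1 atm; in this class one molecule passes through the saddle point, and barriers count from the reactant at its lowest located minimum. From electronic to Gibbs free energy a barrier adds three changes: zero-point energy, thermal enthalpy, and entropy times minus the temperature. A correction of -3.0 kcal/mol leads from 34.0 kcal/mol in electronic energy to 31.0 kcal/mol in free energy. By itself the entropy term is -1.5 kcal/mol: on one molecule's way to the saddle point, translation and nearly all rotation stay as they were. 197 reactions counted for the class: a median correction of -3.4 kcal/mol, four in five between -4.0 kcal/mol and -2.9 kcal/mol; here it lies inside that range. For a further reaction of the class: its electronic barrier less 3.4 kcal/mol, margin 0.6 kcal/mol: enough in at least four of five counted reactions. For this reaction the median correction gives 30.6 kcal/mol, the computed barrier 31.0 kcal/mol: a gap of 0.4 kcal/mol, inside the margin. On the same geometries the more reliable ωB97M-V/def2-TZVP gives this step an electronic barrier of 41.8 kcal/mol.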